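Let us read the drawing before anything else. The reactant `C/[CH:9]=[C:4](N)/[CH:1]=[C:6](/C)N` is a chain of four reacting carbons, C9, C4, C1 and C6. C9 carries a methyl group and a hydrogen. C4 carries an amino group. C1 has only a hydrogen. C6 carries both an amino group and a methyl group.

From this one chain we have two closures. In channel 1, `C/[CH:9]=[C:4](N)/[CH:1]=[C:6](/C)N>>C[CH:9]1[C:4](N)=[CH:1][C:6]1(C)N`, the bond C6-C9 forms, and the product `CC1C(N)=CC1(C)N` is a four-membered ring with one double bond. In channel 2, `C/[CH:9]=[C:4](N)/[CH:1]=[C:6](/C)N>>C[CH:9]1[CH:1]2[C:4]1(N)[C:6]2(C)N`, two bonds appear: C4-C6 forms and C1-C9 forms. The product `CC1C2C(C)(N)C12N` has two three-membered rings fused along one shared bond and no double bond at all. In both channels the reacting atoms make a ring of four at the saddle point.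

What would one say from the structures alone? The forecaster reasoned that channel 1 would be a smooth ring closure of the diene, giving up only part of its pi bonding for one new sigma bond. It thought that the amino groups should help this closure somewhat. For channel 2 the forecaster argued that the chain would have to pair its carbons crosswise and would give up all of its pi bonding. It reasoned that the two small fused rings should be costly to build, and that the substituents on C6 and C4 should add to that cost. The forecaster expected that channel 1 would have the barrier below the other, by a wide margin.

Now we need energies, and a convention for them: what follows is electronic energy at B3LYP-D3/TZVP in the gas phase wherever nothing else is named, with each barrier counted from the reactant as the data set optimised it on its own. The energies are the RGD1 data set's own, at B3LYP-D3/TZVP; the set assigned each saddle point to its reaction with a trained classifier and reports no path followed from any of them at a DFT level; bond orders and charges are ours, at B3LYP-D3(BJ)/def2-SVP on the data set's geometries.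

On which barrier stands where: the blind forecast that channel 1 would have the lower barrier holds: the barrier in electronic energy at B3LYP-D3/TZVP in the gas phase (above the reactant as the data set optimised it on its own) on channel 2, 80.2 kcal/mol, is higher than that on channel 1, 51.7 kcal/mol. The calculation says that the barrier in electronic energy at B3LYP-D3/TZVP in the gas phase (above the reactant as the data set optimised it on its own) of channel 2 lies 28.5 kcal/mol above that of channel 1. Within that set, channel 1 is favoured over channel 2, of the channels that the data set holds from this reactant. On the size of the gap: the blind forecast of 20.0 kcal/mol for the gap by which channel 1 would lie below the other, both barriers taken in electronic energy at B3LYP-D3/TZVP in the gas phase (above the reactant as the data set optimised it on its own), came out 8.5 kcal/mol too small.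

Next we look at the product sides, where the reaction energy in electronic energy at B3LYP-D3/TZVP in the gas phase (between the molecules of the two sides, each as the data set optimised it on its own) on channel 2, 42.8 kcal/mol, is higher than that on channel 1, 17.5 kcal/mol.

What sets the two saddle points apart? Before we talk of bonds and charges we note that the bond orders are of Wiberg's kind, in the IAO basis and the charges are IAO charges, at B3LYP-D3(BJ)/def2-SVP on the data set's geometries. In the calculation, the transition state of channel 1 is central, and the transition state of channel 2 is late. For the two new bonds of channel 2, the two forming bonds have made 73% of their change in bond order on average at the transition state of channel 2, and at the transition state of channel 2, C4-C6 and C1-C9 are about equally far along. The calculation also gives a synchronicity of 0.99 at the transition state of channel 2.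

Then the charges on the four carbons. Channel 1 shows -0.19 e on C9 at the transition state of channel 1 and 0.17 e on C6. Channel 2 shows -0.30 e on C1 at the transition state of channel 2 and 0.11 e on C4. For the carbon that bears both substituents, the charge on C6 at the transition state of channel 2, 0.14 e, is more negative than that at the transition state of channel 1, 0.17 e.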